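What does swapping the methyl group on the alkyne for a trifluoromethyl group do to this cycloaddition?

Let us begin with what the drawing tells us: `O=c1o[cH:3][c:6](-c2ccccc2)[cH:5][cH:2]1.C[C:9]#[CH:1]>>C[C:9]1=[CH:1][C@H:2]2C(=O)O[C@@H:3]1[C:6](c1ccccc1)=[CH:5]2`. In the ring partner, `O=c1o[cH:3][c:6](-c2ccccc2)[cH:5][cH:2]1`, C2 sits next to the carbonyl carbon, C3 sits next to the ring oxygen, and C6 carries the phenyl group. In the alkyne `C[C:9]#[CH:1]`, C1 carries a hydrogen and C9 carries the methyl group. Your second reaction has `FC(F)(F)[C:9]#[CH:1]` as the alkyne, with the trifluoromethyl group on C9 and the ring partner the same. The two new bonds are C2-C1 and C3-C9. The group you changed sits directly on C9, an atom that gains a bond.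

The forecaster reasoned that the trifluoromethyl group would pull on the triple bond and lower the energy of the alkyne's empty orbital. It expected the filled orbital of the ring partner to interact more favourably with that empty orbital. The forecaster thought the methyl alkyne would be a sluggish partner. It concluded that the trifluoromethyl alkyne would have the lower barrier, and it guessed a size for the gap.

Unless something else is named, an energy here is an electronic energy at ωB97M-V/def2-TZVP on geometries from B3LYP-D3(BJ)/def2-SVP in the gas phase, and a barrier is counted from the separated molecules. On the pair of barriers, the blind forecast that the trifluoromethyl member would have the lower barrier holds: the barrier in electronic energy above the separated molecules at ωB97M-V/def2-TZVP//B3LYP-D3(BJ)/def2-SVP in the gas phase for the methyl member, 22.6 kcal/mol, is higher than that for the trifluoromethyl member, 17.2 kcal/mol. The blind forecast of 4.0 kcal/mol for the gap by which the trifluoromethyl member would lie below the other, both barriers taken in electronic energy above the separated molecules at ωB97M-V/def2-TZVP//B3LYP-D3(BJ)/def2-SVP in the gas phase, came out 1.4 kcal/mol too small, which counts as a hit. Going from one member to the other, the barrier in electronic energy above the separated molecules at ωB97M-V/def2-TZVP//B3LYP-D3(BJ)/def2-SVP in the gas phase of the methyl member lies 5.4 kcal/mol above that of the trifluoromethyl member.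

Next, let us look at each transition state. By bond order is meant the Wiberg bond order in the IAO basis, at B3LYP-D3(BJ)/def2-SVP. The bond to ask about now is C3-C9, which ends on the carbon that carries your group. Across the pair, the two members are about the same in the C3-C9 distance, the share of its change in bond order that C2-C1 has made and the share of its change in bond order that C3-C9 has made, all at the transition state. The other new bond is C2-C1, at the hydrogen-bearing end of the alkyne. C2-C1 at the transition state of the trifluoromethyl member, 2.31 Å, is longer than that bond at the transition state of the methyl member, 2.26 Å. Within the trifluoromethyl member, C2-C1 at the transition state of the trifluoromethyl member, 2.31 Å, is longer than C3-C9, 2.19 Å, and C3-C9 and C2-C1 are about equally far along at the transition state of the trifluoromethyl member. Turning to the methyl member, C2-C1 at the transition state of the methyl member, 2.26 Å, is longer than C3-C9, 2.19 Å, and C3-C9 and C2-C1 are about equally far along at the transition state of the methyl member.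

Where on the path do these saddle points sit? The transition state is early in both members. And where does the step end? The reaction energy in electronic energy between the separate, relaxed molecules of the two sides at ωB97M-V/def2-TZVP//B3LYP-D3(BJ)/def2-SVP in the gas phase for the trifluoromethyl member, -48.2 kcal/mol, is lower than that for the methyl member, -40.2 kcal/mol. Finally, what do the barriers look like at the level used for the geometries? The barrier in electronic energy above the separated molecules at B3LYP-D3(BJ)/def2-SVP in the gas phase for the trifluoromethyl member, 12.8 kcal/mol, is lower than that for the methyl member, 18.9 kcal/mol.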